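`CS[C:1](=[S:3])[O:5][c:4]1cccc(-c2ncco2)c1`

C4-S3 has to form and C4-O5 has to break in `CS[C:1](=[S:3])[O:5][c:4]1cccc(-c2ncco2)c1>>CS[C:1]([S:3][c:4]1cccc(-c2ncco2)c1)=[O:5]`. As drawn, from left to right, this step is a 1,3 shift of an aryl group from oxygen to sulfur in O-aryl thiono compounds. Read off the drawing, C4 is the carbon of the benzene ring that carries O5, and O5 is joined to C1. C1 also bears S3, by a double bond, and a methylthio group. A five-membered ring with one nitrogen and one oxygen stands on the benzene ring, meta to C4. At the other centre the drawing shows a second change: O5-C1 rises to a double bond and C1-S3 drops to a single bond. The aryl group thus leaves O5 for S3, and both of these atoms stay bonded to C1.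

What has to be known next? At the saddle point, is the aryl carbon held by both oxygen and sulfur, or has one of them let go? The calculation begins with C4-O5 at 1.39 Å at the reactant end of the path and ends with C4-S3 at 1.79 Å at the product end of the path. Between them, the optimised saddle point has lengths of 2.31 Å for C4-S3 and 1.87 Å for C4-O5 at the transition state.

Two lengths between different pairs of atoms are still only lengths, and going on to progress takes a measure: bond orders are Wiberg bond orders in the IAO basis and charges are IAO charges, at B3LYP-D3(BJ)/def2-SVP. The saddle point carries a bond order of 0.52 for C4-S3 at the transition state and a bond order of 0.42 for C4-O5. Measured against the two ends of the path, C4-S3 stands at 51% of its change in bond order, and C4-O5 stands at 55% of its change in bond order. C4-O5 and C4-S3 are about equally far along at the transition state. And the bonds at C1? There the saddle point holds a bond order of 1.43 for O5-C1 at the transition state and a bond order of 1.32 for C1-S3.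

Where on the path does this structure lie? The saddle point is central, and the two forming and breaking bonds have made 53% of their change in bond order on average at the transition state. Does the change run through one stage or several? Along the path the bonds change in one stage.

Does charge gather on O5 or on S3 as the aryl group crosses between them? On the reactant side stand O5 with a charge of -0.29 e at the reactant end of the path and S3 with a charge of -0.15 e. The saddle point has O5 with a charge of -0.37 e at the transition state and S3 with a charge of -0.04 e.

Only now comes the question of cost, and for the energies the level is ωB97M-V/def2-TZVP//B3LYP-D3(BJ)/def2-SVP in the gas phase, the energies are given in electronic energy and a barrier is counted from the reactant at its lowest located minimum, unless something else is named. How high is the climb to this saddle point? It comes out as a 41.7 kcal/mol barrier in electronic energy above the reactant at its lowest located minimum at ωB97M-V/def2-TZVP//B3LYP-D3(BJ)/def2-SVP in the gas phase. Where does the step end? The calculation closes it with a -14.8 kcal/mol reaction energy in electronic energy between the reactant and the product, each at its lowest located minimum at ωB97M-V/def2-TZVP//B3LYP-D3(BJ)/def2-SVP in the gas phase.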